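The groups at the reacting atoms of `CC(=O)c1[c:4]([O:5][CH2:6][CH:11]=[CH2:2])[cH:8][cH:3][cH:9][cH:7]1>>CC(=O)C1=[CH:7][CH:9]=[CH:3][C@H:8]([CH2:2][CH:11]=[CH2:6])[C:4]1=[O:5]` can be read off directly: O5 carries an allyl chain, C8 carries a hydrogen, and the other ring neighbour of C4 carries an acetyl group. The step drawn here, read from left to right, is a Claisen-type [3,3]-sigmatropic rearrangement of an allyl vinyl or allyl aryl ether, sulfide or amine. On the left stands an aromatic six-membered ring in which C4 bears O5; in the chain, O5 is joined to the methylene carbon C6, C6 to C11, and C11 by a double bond to the methylene end C2. On the right stands a cyclohexadienone, a six-membered ring ketone with C4 as its carbonyl carbon. On this side C8 has four single bonds, to its hydrogen, C3, C4 and C2, and it is a stereocentre, drawn as one configuration. The chain is attached to C8 through C2 and ends in the methylene carbon C6. The new bond is C8-C2, and the lost bond is O5-C6. In the chain, C6-C11 rises to a double bond and C11-C2 drops to a single bond. At the carbonyl, C4-O5 rises to a double bond and C8-C4 drops to a single bond. In the ring, C8-C3 drops to a single bond, C3-C9 rises to a double bond, and C9-C7 drops to a single bond, with C7 doubly bonded to the carbon bearing the acetyl group. By reaction energy is meant the difference between the reactant and the product, each at its lowest located minimum; electronic energies in the gas phase are used throughout; both levels are run on one set of geometries, from B3LYP-D3(BJ)/def2-SVP. This step's reaction energy is 10.7 kcal/mol at M06-2X/def2-TZVP and 7.7 kcal/mol at ωB97M-V/def2-TZVP: the reaction energy shifts by -3.0 kcal/mol. For this class (2,197 counted steps), the median shift is -2.6 kcal/mol and eight of ten fall between -3.4 kcal/mol and -1.4 kcal/mol; this step is among those counted and lies inside that span. As to a further step of the class, the class's rule gives that step's reaction energy at ωB97M-V/def2-TZVP as the one at M06-2X/def2-TZVP less 2.6 kcal/mol, allowing 1.2 kcal/mol (how far that span reaches from its median); that margin is on the change of level alone. Applied to this step, the rule turns 10.7 kcal/mol into 8.1 kcal/mol (less 2.6 kcal/mol); at ωB97M-V/def2-TZVP the calculation gives 7.7 kcal/mol; the difference, 0.4 kcal/mol, is inside the margin.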